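Student: How far does the barrier of `[H]/[N:4]=[CH:8]/[C:3](C)(N)[OH:2]>>C[C:3]1(N)[NH:4][CH:8]1[OH:2]` shift between two kinds of calculation, and what do I allow for on a next step of this sort?

Tutor: C3-N4 and C8-O2 have to be made, and C3-O2 has to be broken. The steps of one class all share one pattern of changing bonds between the same elements; in this step a carbon-nitrogen bond forms, a carbon-oxygen bond forms, a carbon-oxygen bond breaks and a carbon-nitrogen double bond becomes a single bond; the members are steps that start from one molecule, taken from a public data set and computed anew. The sorting looks at the changing bonds and at which of them share an atom, at nothing beyond in the molecule; the members hold up to 9 non-hydrogen atoms.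

Take the reactant as drawn. C3 is a saturated carbon carrying a methyl group, an amino group and the hydroxyl oxygen O2, and its fourth bond goes to C8. C8 carries one hydrogen and is double-bonded to N4, which carries one hydrogen of its own, so the molecule is an imine. One neutral molecule goes over into one neutral isomer. In the step, O2 leaves C3 as C3-O2 breaks, and it is bound to C8 as C8-O2 forms. N4 becomes bound to C3 through the new C3-N4 bond, and C8-N4 drops to a single bond. At the saddle point the reacting atoms C3, N4, C8 and O2 form a ring of four atoms.

The product is an aziridine, a ring of three atoms made up of C3, N4 and C8. In it C3 bears the methyl and amino groups, C8 bears a hydrogen and the hydroxyl group, and N4 bears a hydrogen.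

Counted from the minimum at the reactant end of the path: electronic energies, gas phase, geometries from B3LYP-D3(BJ)/def2-SVP throughout. 48.2 kcal/mol at B3LYP/def2-SVP, 48.4 kcal/mol at B3LYP-D3(BJ)/def2-SVP: this step's barrier moves by +0.2 kcal/mol between the two. Its class, 74 steps computed alike, has a median of -0.4 kcal/mol for that change, with eight of ten from -1.6 kcal/mol to +0.2 kcal/mol: this step lies at the upper edge of that span. The class's median move is small, -0.4 kcal/mol, so it is the allowance that counts; what carries over to a next step computed alike is the barrier at B3LYP/def2-SVP plus the class's median, with an allowance of 1.2 kcal/mol, as an estimate of the barrier at B3LYP-D3(BJ)/def2-SVP: the sum lay that near in eight of ten or more of the steps counted. With nothing added this step's barriers at B3LYP/def2-SVP and at B3LYP-D3(BJ)/def2-SVP lie 0.2 kcal/mol apart; with the median added the sum reads 47.8 kcal/mol and misses by 0.6 kcal/mol: within the allowance; here the barrier at B3LYP/def2-SVP taken as it is lies nearer than the sum. This step is one of the 74 steps counted.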